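For the step `CO[C:4]1=[C:7](C=O)[CH2:3][N:1]=[N:6][CH2:5]1>>CO[C:4]([C:7](C=O)=[CH2:3])=[CH2:5].[N:1]#[N:6]`, how far along its path does the saddle point lie, how does that place go with the reaction energy, and does this step stand with its class?

Two bonds have to break, C3-N1 and C5-N6, and four bonds between atoms that stay joined change their order: C3-C7, C4-C5, N6-N1 and C7-C4. The reactant is `COC1=C(C=O)CN=NC1`, and the products are the diene `C=C(C=O)C(=C)OC` and dinitrogen `N#N`. The step drawn here, read from left to right, is a retro-Diels-Alder loss of dinitrogen from a 3,6-dihydropyridazine to a diene.

The reactant is a six-membered ring of four carbons and two nitrogens. Read by label, the ring runs N1, N6, C5, C4, C7, C3 and back to N1. N1 and N6 share the nitrogen-nitrogen double bond, and C4 and C7 share the carbon-carbon double bond. C3 and C5 are the two methylene carbons of the ring, each with two hydrogens. C3 stands between N1 and C7, and C5 stands between N6 and C4. Each of the two breaking bonds therefore joins a methylene carbon to a nitrogen.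

The step bears two groups, and both sit on the ring's carbon-carbon double bond. The methoxy group sits on C4, next to the methylene carbon C5. The formyl group sits on C7, next to the methylene carbon C3. Neither C3 nor C5 bears a group of its own, and neither nitrogen bears one. No bond forms between atoms that were apart in the reactant.

With C3-N1 and C5-N6 broken, the ring parts into two molecules. N1 and N6 leave as dinitrogen, and N6-N1 rises to a triple bond. The four carbons stay as an open chain, running C3, C7, C4, C5. In that chain C3-C7 rises to a double bond, C4-C5 rises to a double bond, and C7-C4 drops to a single bond. The diene keeps the formyl group on C7 and the methoxy group on C4, its two inner carbons, and C3 and C5 are its methylene ends.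

Energies are electronic, at B3LYP-D3(BJ)/def2-SVP in the gas phase, counted from the minimum at the reactant end of the path; how far a bond has come means the share made of its change in Wiberg bond order between the path's two ends. The step has a barrier of 9.5 kcal/mol and a reaction energy of -30.4 kcal/mol. The saddle point in numbers: C3-N1 1.67 Å (bond order 0.70) and C5-N6 2.02 Å (bond order 0.49). On the mean the two breaking bonds have come 38% of their way at the saddle point; the 274 steps of its class computed alike show a median of 38%, eight of ten between 35% and 41%: this step lies inside that span. Of these steps the half with a reaction energy of -31.5 kcal/mol or under has its saddle points at a median of 38%, the other half at 39%: within a point of each other: in this class the two halves do not part; this step is of the less downhill half. Its class beside two others computed alike, in the order of their median reaction energies; each gives that median and the median of how far the bonds have come at the saddle points: this step's class, 274 steps: -31.5 kcal/mol, 38%; a loss of carbon dioxide from a beta-lactone ([2+2] cycloreversion to an alkene), 142 steps: -14.7 kcal/mol, 59%; a loss of carbon monoxide from a furan-2,3-dione to an alpha-oxoketene, 158 steps: +18.8 kcal/mol, 69%. In this step's class the bonds have come within 3 points of the class's median in eight of ten or more of the steps: so much to allow for on a next step of the class. On the same geometries the more reliable ωB97M-V/def2-TZVP gives this step a reaction energy of -36.7 kcal/mol. At ωB97M-V/def2-TZVP the median reaction energy for this step's class would be about -36 kcal/mol in place of -31.5 kcal/mol.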